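Begin with what the drawing can vouch for: `CC(C)/[CH:3]=[S+:1]/[O-:7].CS(=O)(=O)[C:5](C)=[CH2:9]>>CC(C)[C@H:3]1[S:1][O:7][C@:5](C)(S(C)(=O)=O)[CH2:9]1`. Partner A is `CC(C)/[CH:3]=[S+:1]/[O-:7]`, which bears S1, C3 and O7, and partner B is `[CH2:9]=[C:5](C)S(C)(=O)=O`, which bears C5 and C9. C3 carries an isopropyl group and one hydrogen and is double-bonded to S1; S1 bears the formal positive charge and O7 the formal negative charge. On partner B, C5 carries a methyl group and the methylsulfonyl group, and C9 is a methylene end.

The step drawn here, read from left to right, is a 1,3-dipolar cycloaddition of a sulfine (a thiocarbonyl oxide) to an alkene.

What must change? Two bonds form, C3-C9 and O7-C5. C3-S1 drops to a single bond, and C9-C5 drops to a single bond. The product is a five-membered ring of C3, S1, O7, C5 and C9.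

None of this says what the saddle point looks like, so what has to be known there? The transition state is exo, with its reacting atoms in a ring of five atoms. How long are the new bonds at that point? The optimised structure has 2.13 Å for C3-C9 and 2.26 Å for O7-C5 at the transition state. The finished ring has C3-C9 measuring 1.54 Å at the product end of the path and O7-C5 measuring 1.40 Å.

Lengths are one gauge and bond orders another, and the bond orders are of Wiberg's kind, in the IAO basis and the charges are IAO charges, at B3LYP-D3(BJ)/def2-SVP. Which of the two new bonds has come further? At the transition state, C3-C9 is further along than O7-C5. In the calculation, C3-C9 has made 42% of its change in bond order at the transition state, and O7-C5 has made 26% of its change in bond order. What of the three bonds already present? The transition state carries a C3-S1 bond order of 1.30, a C9-C5 bond order of 1.50 and an S1-O7 bond order of 1.13.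

Where, then, does this structure lie between the two ends? On average the two forming bonds stand at 34% of their change in bond order. This is an early transition state, and the path has a single stage.

A sceptic still asks which partner gives electrons. Partner B has given up 0.04 e of charge at the transition state, and partner A has taken up 0.04 e of charge at the transition state. Do the frontier orbitals single out one direction? The gap from the HOMO of partner A to the LUMO of partner B at B3LYP-D3(BJ)/def2-SVP, 5.7 eV, and the gap from the HOMO of partner B to the LUMO of partner A at B3LYP-D3(BJ)/def2-SVP, 5.8 eV, are about the same.

Next comes the question of cost, and with it the first energies: the level is ωB97M-V/def2-TZVP//B3LYP-D3(BJ)/def2-SVP in the gas phase and the energies are given in electronic energy, unless something else is named; a barrier is counted from the complex of the two partners. What does it take to bend each partner into shape? The electronic distortion energy of partner A at B3LYP-D3(BJ)/def2-SVP in the gas phase, 13.7 kcal/mol, is larger than that of partner B, 10.8 kcal/mol. What do the bent partners get back from each other? The calculation has an electronic interaction energy of -23.3 kcal/mol between the two distorted partners at the transition state at B3LYP-D3(BJ)/def2-SVP in the gas phase.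

How high is the climb, then? The path passes over a 22.5 kcal/mol barrier in electronic energy above the complex of the two partners at ωB97M-V/def2-TZVP//B3LYP-D3(BJ)/def2-SVP in the gas phase. And where does the step end? The ring closes with a reaction energy in electronic energy between the minima at the two ends of the path at ωB97M-V/def2-TZVP//B3LYP-D3(BJ)/def2-SVP in the gas phase that comes to -30.0 kcal/mol.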